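In `N#CC/[CH:6]=[CH:1]/[CH2:2][O:7][C:5]#[N:9]` the cyanate oxygen O7 is bonded to the methylene carbon C2, which adjoins the alkene carbon C1. The other alkene carbon, C6, carries a cyanomethyl group. The cyanate nitrogen N9 is the free end of the chain made of O7, C5 and N9. In the product `N#CC[C@@H:6]([CH:1]=[CH2:2])[N:9]=[C:5]=[O:7]` that nitrogen is bonded to C6. N9-C6 forms and O7-C2 breaks. C1-C6 drops to a single bond, and C2-C1 rises to a double bond. C5-O7 rises to a double bond, and N9-C5 drops to a double bond. The reacting atoms form a ring of six atoms at the transition state.

The forecaster reasoned that the isocyanate should be the much more stable arrangement of the same three atoms. It expected the change from an internal to a terminal alkene to cost a small amount, and it expected the heteroatom gain to outweigh that cost. The forecaster reasoned that the cyclic transition state would be well organised, that C5 would adapt easily to the new geometry, and that N9 would be a good nucleophilic end. It expected the cyanomethyl group to raise the barrier slightly by hampering bond formation at C6. The forecaster thought that gas-phase electronic energies should lie a bit above the enthalpies.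

A convention comes before any energy: energies are given in electronic energy at ωB97M-V/def2-TZVP//B3LYP-D3(BJ)/def2-SVP in the gas phase, unless something else is named, and a barrier is counted from the reactant at its lowest located minimum. The calculation gives a barrier in electronic energy above the reactant at its lowest located minimum at ωB97M-V/def2-TZVP//B3LYP-D3(BJ)/def2-SVP in the gas phase that comes to 18.3 kcal/mol. The blind forecast of 22.0 kcal/mol for the barrier in electronic energy above the reactant at its lowest located minimum at ωB97M-V/def2-TZVP//B3LYP-D3(BJ)/def2-SVP in the gas phase was 3.7 kcal/mol too high. On the reaction energy, the blind forecast of -24.0 kcal/mol for the reaction energy in electronic energy between the separate, relaxed molecules of the two sides at ωB97M-V/def2-TZVP//B3LYP-D3(BJ)/def2-SVP in the gas phase was 2.6 kcal/mol too high.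

The same saddle point can be quoted in other kinds of energy. Zero-point energy comes next: going from electronic energy to electronic energy with zero-point energy at B3LYP-D3(BJ)/def2-SVP in the gas phase lowers the barrier, counted from the reactant at its lowest located minimum, by 1.2 kcal/mol. For the thermal terms, going from electronic energy to enthalpy at B3LYP-D3(BJ)/def2-SVP in the gas phase lowers the barrier, counted from the reactant at its lowest located minimum, by 1.5 kcal/mol. With harmonic entropy included, the saddle point has a barrier in free energy (harmonic, 1 atm) above the reactant at its lowest located minimum at ωB97M-V/def2-TZVP//B3LYP-D3(BJ)/def2-SVP in the gas phase that comes to 18.1 kcal/mol. In the treatment of low modes after Grimme, each vibration's entropy lies between that of a harmonic oscillator and that of a free rotor, closer to the rotor the softer the vibration, while zero-point energy and enthalpy stay harmonic. That treatment yields a barrier in free energy (low modes after Grimme, 1 atm) above the reactant at its lowest located minimum at ωB97M-V/def2-TZVP//B3LYP-D3(BJ)/def2-SVP in the gas phase that comes to 17.7 kcal/mol. At the other standard state the result is a barrier in free energy (low modes after Grimme, 1 M) above the reactant at its lowest located minimum at ωB97M-V/def2-TZVP//B3LYP-D3(BJ)/def2-SVP in the gas phase that comes to 17.7 kcal/mol.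

The count can also start elsewhere, and the path itself supplies a barrier in electronic energy above the minimum at the reactant end of the path at ωB97M-V/def2-TZVP//B3LYP-D3(BJ)/def2-SVP in the gas phase that comes to 18.1 kcal/mol.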